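Student: What happens to the bonds when water adds across this carbonyl oxide, and how high is the climb?

Tutor: Let us begin with the bonds that have to be made and broken in `O=CC[C:3](CC=O)=[O+:8][O-:6].[OH2:5]>>O=CC[C:3](CC=O)([O:8][OH:6])[OH:5]`. C3-O5 forms, O6-H5 forms and O5-H5 breaks. That makes two new bonds and one lost, and H5 is the atom that changes partners, moving from O5 to O6.

Now read the left side slowly. C3 is the central carbon of `O=CC[C:3](CC=O)=[O+:8][O-:6]`. It carries two identical arms, each a methylene group ending in an aldehyde group, and a double bond joins it to O8. O8 bears a formal positive charge and is joined to O6, which bears a formal negative charge. The water molecule `[OH2:5]` brings O5 with H5 on it.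

Then read the right side, `O=CC[C:3]([OH:5])(CC=O)[O:8][OH:6]`. C3 has four neighbours there: the two arms, O5 and O8. O8 stays joined to O6, and O6 now holds the former H5. Both formal charges are gone, and C3-O8 drops to a single bond. O5 keeps its other hydrogen, so it ends as a hydroxyl group on C3. Neither arm changes in the drawing.

The step drawn here, read from left to right, is a gas-phase addition of the O-H bond of a single water or alcohol molecule across a carbonyl oxide.

We need two conventions for the numbers. The level is B3LYP-D3(BJ)/def2-SVP in the gas phase and the energies are given in electronic energy, unless something else is named; a barrier is counted from the complex of the two partners. The charges are IAO charges and the bond orders are of Wiberg's kind, in the IAO basis.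

Now put your eye on C3, O5, O6 and H5. 3% into the stretch of the path in which the bonds change, the electronic energy at B3LYP-D3(BJ)/def2-SVP in the gas phase stands at 7.0 kcal/mol above the complex of the two partners; C3-O5 is 2.28 Å long (bond order 0.13), O6-H5 is 1.69 Å long (0.15), O5-H5 is 1.00 Å long (0.73).

Where on the path does the transition state lie? The transition state comes at 32% of the stretch of the path in which the bonds change. How far have the bond changes come at that point? Judged by how far the bond changes have come at the transition state, 29% on average (under 40% early, over 60% late), the transition state is early; the per cent of the stretch says where it lies on the way, which is another measure. How high does the saddle point stand? The calculation gives a barrier of 10.2 kcal/mol in electronic energy above the complex of the two partners at B3LYP-D3(BJ)/def2-SVP in the gas phase. Beside it stands a barrier of 10.2 kcal/mol in electronic energy above the complex of the two partners at ωB97M-V/def2-TZVP//B3LYP-D3(BJ)/def2-SVP in the gas phase.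

Turn now to H5, on its way from O5 to O6. Do O6-H5 and O5-H5 change together, or one after the other? Along the path O6-H5 and O5-H5 change together. Which of those two has come further at the transition state? O6-H5 and O5-H5 are about equally far along at the transition state. And where along the stretch does each of the three drawn bonds reach its midpoint? O6-H5 is half changed at 39% of the stretch of the path in which the bonds change, O5-H5 is half changed at 40% of that stretch, and C3-O5 is half changed at 41% of that stretch.

Finish with C3, O5 and O6 in view. 100% into the stretch of the path in which the bonds change, the electronic energy at B3LYP-D3(BJ)/def2-SVP in the gas phase stands at 24.4 kcal/mol below the complex of the two partners; C3-O5 is 1.43 Å long (bond order 0.94), O6-H5 is 0.98 Å long (0.80), O5-H5 is 1.88 Å long (0.07). The point at 100% of that stretch is not the path's end: its energy stands 3.9 kcal/mol above the minimum at the product end of the path. The step has a reaction energy of -28.3 kcal/mol in electronic energy between the minima at the two ends of the path at B3LYP-D3(BJ)/def2-SVP in the gas phase.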